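The groups at the reacting atoms can be read from the reaction as drawn: `C[BH-:9](C)[O+:7]=[CH:3]CC1OCCO1>>C[B:9](C)[O:7][CH2:3]CC1OCCO1`. The step drawn here, read from left to right, is a hydride shift from boron to carbon in the Lewis adduct of a borane and a carbonyl compound.

The reactant is one molecule, with the boron atom B9 at one end and a five-membered ring at the other. B9 carries four substituents: two methyl groups, the hydrogen H9 and the oxygen O7. It bears a formal negative charge. O7 bears the matching formal positive charge and has two partners, B9 by a single bond and C3 by a double bond. C3 carries one hydrogen of its own and one methylene group. From B9 to the ring, the chain runs through O7, C3 and that methylene carbon. The ring holds five atoms, three carbons and two oxygens. The ring carbon joined to the chain lies between the two oxygens and carries one hydrogen. The ring and the methylene link are drawn alike on both sides of the reaction.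

The changes lie at the other end of the chain. The B9-H9 bond breaks and the H9-C3 bond forms in the same step, with H9 the atom common to both. C3-O7 drops to a single bond. B9-O7 is drawn as a single bond on both sides.

In the product, C3 is a methylene carbon that bears the former H9 and its own hydrogen. B9 has three substituents, the two methyl groups and O7, and neither B9 nor O7 bears a formal charge.

In this class one molecule passes through the saddle point; level, geometries and harmonic frequencies: B3LYP-D3(BJ)/def2-SVP, gas phase; both barriers count from the reactant at its lowest located minimum. Zero-point energy is what a molecule's vibrations keep at absolute zero; a barrier takes in its change from starting point to saddle point. In electronic energy 11.5 kcal/mol, with zero-point energy 10.8 kcal/mol: this reaction's correction comes to -0.7 kcal/mol. 177 reactions counted for the class: a median correction of -0.9 kcal/mol, four in five between -1.2 kcal/mol and -0.7 kcal/mol. What to try on a further reaction of the class: take off 0.9 kcal/mol, allow a margin of 0.3 kcal/mol; at least four cases in five stayed inside that. Here: 11.5 kcal/mol less 0.9 kcal/mol leaves 10.6 kcal/mol, against 10.8 kcal/mol computed: 0.2 kcal/mol apart, inside the margin.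

How often such an estimate holds was counted on some computed cases of the class; for further cases it may hold less often.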